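How much does the barrier of this step depend on the level of theory I choose?

Start with the bonds that have to be made, and read them off the reaction as drawn: `C[N+:4](=[CH2:8])[N-:6]C(=O)C(F)(F)F.Fc1cccc([C:7]#[CH:3])c1>>C[N:4]1[CH2:8][CH:3]=[C:7](c2cccc(F)c2)[N:6]1C(=O)C(F)(F)F`. C8-C3 forms and N6-C7 forms, and neither of them exists on the left. No bond is drawn as breaking outright. Among the drawn bonds, C8-N4 is double on the left and drops to a single bond on the right, and C3-C7 is triple on the left and double on the right.

The left-hand molecule carries a positive formal charge on N4 and a negative one on N6, with a methyl group on N4 and the trifluoroacetyl group on N6. The other molecule has its hydrogen on C3 and a fluorinated phenyl ring on C7. So the methylene end C8 bonds to the terminal carbon C3, and N6 bonds to the ring-bearing carbon C7. The product drawn on the right holds a five-membered ring with two nitrogens side by side.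

The step drawn here, read from left to right, is a 1,3-dipolar cycloaddition of an azomethine imine to an alkyne.

The saddle point and the minima on both sides were optimised at B3LYP-D3(BJ)/def2-SVP, and each of the other levels is a single point on those structures. How high is the barrier at the level of the geometries? What do the other levels give on the same structures? And what do they give for the reaction energy?

Here the level is B3LYP-D3(BJ)/def2-SVP in the gas phase, energies are told in electronic energy and a barrier is measured from the separated molecules, save where something else is named. For the saddle point the calculation gives a 4.7 kcal/mol barrier in electronic energy above the separated molecules at B3LYP-D3(BJ)/def2-SVP in the gas phase. With the basis set changed, the next single point comes to a 9.2 kcal/mol barrier in electronic energy above the separated molecules at B3LYP-D3(BJ)/def2-TZVP//B3LYP-D3(BJ)/def2-SVP in the gas phase. Another single point brings a 9.2 kcal/mol barrier in electronic energy above the separated molecules at M06-2X/6-31G(d)//B3LYP-D3(BJ)/def2-SVP in the gas phase. The last of them yields a 4.6 kcal/mol barrier in electronic energy above the separated molecules at PBE0-D3(BJ)/def2-SVP//B3LYP-D3(BJ)/def2-SVP in the gas phase.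

Now the other end of the path, the product against the starting molecules. The optimised structures carry a reaction energy that comes to -59.7 kcal/mol in electronic energy between the separate, relaxed molecules of the two sides at B3LYP-D3(BJ)/def2-SVP in the gas phase. The next single point has a reaction energy that comes to -50.4 kcal/mol in electronic energy between the separate, relaxed molecules of the two sides at B3LYP-D3(BJ)/def2-TZVP//B3LYP-D3(BJ)/def2-SVP in the gas phase. Then stands a reaction energy that comes to -63.1 kcal/mol in electronic energy between the separate, relaxed molecules of the two sides at M06-2X/6-31G(d)//B3LYP-D3(BJ)/def2-SVP in the gas phase. The last entry is a reaction energy that comes to -68.6 kcal/mol in electronic energy between the separate, relaxed molecules of the two sides at PBE0-D3(BJ)/def2-SVP//B3LYP-D3(BJ)/def2-SVP in the gas phase.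

So, back to your question: how far does each single point stand from the geometry's own level? Taking the levels in the same order, set against B3LYP-D3(BJ)/def2-SVP, B3LYP-D3(BJ)/def2-TZVP//B3LYP-D3(BJ)/def2-SVP raises the barrier, counted from the separated molecules, by 4.5 kcal/mol; both barriers are in electronic energy in the gas phase. For the next one, set against B3LYP-D3(BJ)/def2-SVP, M06-2X/6-31G(d)//B3LYP-D3(BJ)/def2-SVP raises the barrier, counted from the separated molecules, by 4.5 kcal/mol; both barriers are in electronic energy in the gas phase. And for the last, set against B3LYP-D3(BJ)/def2-SVP, PBE0-D3(BJ)/def2-SVP//B3LYP-D3(BJ)/def2-SVP moves the barrier, counted from the separated molecules, by 0.1 kcal/mol: the two values count as about the same; both barriers are in electronic energy in the gas phase.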